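`c1cc([C:9]2([C:1](=[O:5])[N-:3][Br:4])CC2)co1`

The carbonyl carbon C1 carries O5, the nitrogen N3 and the ring carbon C9. N3 bears the formal negative charge and the bromine Br4. The three-membered carbon ring of the anion carries the furan ring and the amide carbonyl group on one and the same atom.

The reaction as drawn is `c1cc([C:9]2([C:1](=[O:5])[N-:3][Br:4])CC2)co1>>c1cc([C:9]2([N:3]=[C:1]=[O:5])CC2)co1.[Br-:4]`. As drawn, from left to right, this step is a Hofmann rearrangement of an N-haloamide anion to an isocyanate and a halide ion.

Comparing the two sides, C9-C1 breaks, C9-N3 forms and N3-Br4 breaks, which sets bromide free. C1-N3 rises to a double bond. The ring carbon C9 thus moves from C1 to N3.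

How high is the saddle point of this step? And which number is meant when one speaks of its barrier?

What follows is electronic energy at ωB97M-V/def2-TZVP on geometries from B3LYP-D3(BJ)/ma-def2-SVP (with p functions on hydrogen) in a conductor-like polarizable continuum model of water, with each barrier counted from the reactant at its lowest located minimum, wherever nothing else is named; the geometries were optimised in that medium too. The calculation gives the step an 18.3 kcal/mol barrier in electronic energy above the reactant at its lowest located minimum at ωB97M-V/def2-TZVP//B3LYP-D3(BJ)/ma-def2-SVP (with p functions on hydrogen) in a conductor-like polarizable continuum model of water.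

What becomes of that figure once the vibrations of the molecule enter? Zero-point energy is the next kind, and with it the step shows a 16.7 kcal/mol barrier in electronic energy with zero-point energy above the reactant at its lowest located minimum at ωB97M-V/def2-TZVP//B3LYP-D3(BJ)/ma-def2-SVP (with p functions on hydrogen) in a conductor-like polarizable continuum model of water. Enthalpy comes after it, and for enthalpy the step has a 17.0 kcal/mol barrier in enthalpy above the reactant at its lowest located minimum at ωB97M-V/def2-TZVP//B3LYP-D3(BJ)/ma-def2-SVP (with p functions on hydrogen) in a conductor-like polarizable continuum model of water.

The free energy of activation is the Gibbs energy of the saddle point minus that of the reactant, the quantity that transition-state theory places in the exponent of the rate constant. For this step the calculation finds a 16.5 kcal/mol barrier in free energy (harmonic, 1 atm) above the reactant at its lowest located minimum at ωB97M-V/def2-TZVP//B3LYP-D3(BJ)/ma-def2-SVP (with p functions on hydrogen) in a conductor-like polarizable continuum model of water.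

Two choices remain within the free energy: the treatment of low modes and the standard state. The treatment of low modes brings a 16.4 kcal/mol barrier in free energy (low modes after Grimme, 1 atm) above the reactant at its lowest located minimum at ωB97M-V/def2-TZVP//B3LYP-D3(BJ)/ma-def2-SVP (with p functions on hydrogen) in a conductor-like polarizable continuum model of water. Turning to the standard state, the step has a 16.5 kcal/mol barrier in free energy (harmonic, 1 M) above the reactant at its lowest located minimum at ωB97M-V/def2-TZVP//B3LYP-D3(BJ)/ma-def2-SVP (with p functions on hydrogen) in a conductor-like polarizable continuum model of water and a 16.4 kcal/mol barrier in free energy (low modes after Grimme, 1 M) above the reactant at its lowest located minimum at ωB97M-V/def2-TZVP//B3LYP-D3(BJ)/ma-def2-SVP (with p functions on hydrogen) in a conductor-like polarizable continuum model of water.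

What does the same comparison look like at the level of the geometries? At B3LYP-D3(BJ)/ma-def2-SVP (with p functions on hydrogen) in a conductor-like polarizable continuum model of water, free energy (harmonic, 1 atm) in place of electronic energy lowers the barrier, counted from the reactant at its lowest located minimum, by 1.8 kcal/mol.

How does the electronic barrier vary with the functional while the structures stay as they are? One set of structures, the saddle point and the minima on both sides as optimised at B3LYP-D3(BJ)/ma-def2-SVP (with p functions on hydrogen), gives a barrier in electronic energy above the reactant at its lowest located minimum in a conductor-like polarizable continuum model of water of 14.1 kcal/mol at B3LYP-D3(BJ)/ma-def2-SVP (with p functions on hydrogen), 18.0 kcal/mol at M06-2X/def2-TZVP, 16.2 kcal/mol at PBE0-D3(BJ)/def2-TZVP, 17.7 kcal/mol at ωB97X-D/def2-TZVP and 18.3 kcal/mol at ωB97M-V/def2-TZVP.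

Where does the step lead? The path has a reaction energy that comes to -42.8 kcal/mol in electronic energy between the minima at the two ends of the path at B3LYP-D3(BJ)/ma-def2-SVP (with p functions on hydrogen) in a conductor-like polarizable continuum model of water. The step ends with a reaction energy that comes to -40.0 kcal/mol in electronic energy between the minima at the two ends of the path at ωB97M-V/def2-TZVP//B3LYP-D3(BJ)/ma-def2-SVP (with p functions on hydrogen) in a conductor-like polarizable continuum model of water.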